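As drawn, the reactant `CO[C:6](=[CH2:1])[O:2][CH2:4][C:3](C(C)C)=[CH2:7]` places a methoxy group and the terminal methylene C1 on C6, whose second oxygen, O2, is tied to the methylene C4. C4 is joined to C3, which bears an isopropyl group and the terminal methylene C7. To reach `CO[C:6]([CH2:1][CH2:7][C:3](C(C)C)=[CH2:4])=[O:2]`, the bond C1-C7 forms and the bond O2-C4 breaks. In the same step C6-O2 rises to a double bond, C4-C3 rises to a double bond, C1-C6 drops to a single bond and C3-C7 drops to a single bond. At the transition state the reacting atoms form a ring of six atoms, in the boat shape.

From the structures alone, the forecaster reasoned that the methoxy group on C6 acts as a donor and should bring the barrier below that of an unsubstituted allyl vinyl ether. The isopropyl group on C3 was expected to matter little for the bonds that change. The forecaster argued that the boat eclipses the two fragments, so that it should cost more than a chair would. For the reaction energy, the forecaster reasoned that a weak double bond, an ordinary alkene and an acetal carbon-oxygen single bond are traded for a strong ester carbonyl, a new carbon-carbon single bond and another ordinary alkene, so that a strong release of energy was expected.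

A convention comes before any value: unless something else is named, an energy here is an electronic energy at ωB97M-V/def2-TZVP on geometries from B3LYP-D3(BJ)/def2-SVP in the gas phase, and a barrier is counted from the reactant at its lowest located minimum. For this saddle point the calculation gives a 28.6 kcal/mol barrier in electronic energy above the reactant at its lowest located minimum at ωB97M-V/def2-TZVP//B3LYP-D3(BJ)/def2-SVP in the gas phase. On the height of the barrier, the blind forecast of 32.0 kcal/mol for the barrier in electronic energy above the reactant at its lowest located minimum at ωB97M-V/def2-TZVP//B3LYP-D3(BJ)/def2-SVP in the gas phase lies 3.4 kcal/mol over the calculated value. The blind forecast of -27.0 kcal/mol for the reaction energy in electronic energy between the separate, relaxed molecules of the two sides at ωB97M-V/def2-TZVP//B3LYP-D3(BJ)/def2-SVP in the gas phase lies 8.9 kcal/mol over the calculated value.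

The same saddle point carries other values once the kind of energy is changed. With vibrations included, going from electronic energy to electronic energy with zero-point energy at B3LYP-D3(BJ)/def2-SVP in the gas phase lowers the barrier, counted from the reactant at its lowest located minimum, by 1.6 kcal/mol. One step on, going from electronic energy to enthalpy at B3LYP-D3(BJ)/def2-SVP in the gas phase lowers the barrier, counted from the reactant at its lowest located minimum, by 1.8 kcal/mol. With harmonic entropy added, going from electronic energy to free energy (harmonic, 1 atm) at B3LYP-D3(BJ)/def2-SVP in the gas phase moves the barrier, counted from the reactant at its lowest located minimum, by 0.5 kcal/mol, which counts as about the same. The treatment of low modes after Grimme places each vibration's entropy between that of a harmonic oscillator and that of a free rotor, closer to the rotor the softer the vibration is, while zero-point energy and enthalpy stay harmonic. Under that treatment the result is a 27.3 kcal/mol barrier in free energy (low modes after Grimme, 1 atm) above the reactant at its lowest located minimum at ωB97M-V/def2-TZVP//B3LYP-D3(BJ)/def2-SVP in the gas phase. In the other standard state, with all modes harmonic, the computed value is a 28.1 kcal/mol barrier in free energy (harmonic, 1 M) above the reactant at its lowest located minimum at ωB97M-V/def2-TZVP//B3LYP-D3(BJ)/def2-SVP in the gas phase.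

There remains the starting point of the count. Followed back from the saddle point, the path ends in a minimum of its own, and from there one finds a 26.6 kcal/mol barrier in electronic energy above the minimum at the reactant end of the path at ωB97M-V/def2-TZVP//B3LYP-D3(BJ)/def2-SVP in the gas phase.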